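The open-chain reactant `C/[CH:5]=[C:9](\O)[N:3]=[CH2:4]` is a run of four conjugated atoms, C5, C9, N3 and C4. C5 is an alkene carbon that bears a methyl group and one hydrogen. Its neighbour C9 bears a hydroxyl group and is singly bonded to N3. N3 in turn is doubly bonded to C4, an unsubstituted methylene end. The product `C[CH:5]1[CH2:4][N:3]=[C:9]1O` is a four-membered ring made of the same four atoms. As drawn, C5-C4 forms, C9-C5 drops to a single bond, C9-N3 rises to a double bond, and C4-N3 drops to a single bond. No bond breaks.

From the structures alone, the forecaster pictured an electrocyclic closure of the four-atom chain in which the two termini would rotate as the new bond is made. The forecaster reasoned that the hydroxyl group should push electron density toward C5, and that C4 should act as the electrophilic end of the imine. It reasoned that this polarisation should bring the barrier below that of an all-carbon chain whose ends are equivalent. Against this, the forecaster thought that the small ring and the loss of conjugation between enol and imine would make the closure costly in energy. A closure of that kind was expected to have a late transition state, and the barrier was expected to exceed the reaction energy by the cost of the twist. The forecaster expected no intermediate and no hidden shoulder, so the path should run in one stage.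

Two conventions are needed for the walk along the path. On the energies, barriers are counted from the minimum at the reactant end of the path; unless something else is named they are given in electronic energy, in the gas phase, at B3LYP-D3(BJ)/def2-SVP. On the bonds, by bond order is meant the Wiberg bond order in the IAO basis.

The place to begin is the gap between the two chain ends, C5 and C4, at the reactant end of the bond-changing stretch: 1% into the stretch of the path in which the bonds change, the electronic energy at B3LYP-D3(BJ)/def2-SVP in the gas phase stands at 14.7 kcal/mol above the minimum at the reactant end of the path; C5-C4 is 2.56 Å long (bond order 0.14).

The next thing to locate is the top of the profile. According to the calculation, the transition state comes at 50% of the stretch of the path in which the bonds change. The climb to it comes out as a 33.3 kcal/mol barrier in electronic energy above the minimum at the reactant end of the path at B3LYP-D3(BJ)/def2-SVP in the gas phase. A single-point energy on the same geometries gives a 32.4 kcal/mol barrier in electronic energy above the minimum at the reactant end of the path at ωB97M-V/def2-TZVP//B3LYP-D3(BJ)/def2-SVP in the gas phase. As to the height, the blind forecast of 35.0 kcal/mol for the barrier in electronic energy above the minimum at the reactant end of the path at B3LYP-D3(BJ)/def2-SVP in the gas phase came out 1.7 kcal/mol too high, which counts as a hit. Regarding the location of the saddle point, the blind forecast that the transition state would be late does not hold: judged by how far the bond changes have come, the transition state is central.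

How far along is the new bond itself at this stage of the path? In the computed bond orders, C5-C4 reaches half of its change at 47% of the stretch of the path in which the bonds change.

Beyond the saddle point the quantity to watch remains the separation of C5 and C4, now on the product side: 77% into the stretch of the path in which the bonds change, the electronic energy at B3LYP-D3(BJ)/def2-SVP in the gas phase stands at 24.1 kcal/mol above the minimum at the reactant end of the path; C5-C4 is 1.91 Å long (bond order 0.84).

What remains is the form of the profile between its two ends. The blind forecast that the path would run in one stage holds: the path has a single stage.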